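`C[S:7]Cc1cccc(F)c1.[CH3:6][Br:9]`

Sulfur S7 carries a methyl group and a benzyl group, and the benzyl ring has a fluorine meta to the benzylic carbon. C6 is a methyl carbon, with Br9 as its one neighbour beyond the three hydrogens. The reaction as drawn is `C[S:7]Cc1cccc(F)c1.[CH3:6][Br:9]>>C[S@@+:7](Cc1cccc(F)c1)[CH3:6].[Br-:9]`. As drawn, from left to right, this step is a bimolecular alkylation of a sulfide by an alkyl halide to a sulfonium salt. The S7-C6 bond forms and the C6-Br9 bond breaks; two neutral molecules give a cation and a bromide anion.

What should such a step cost? One would expect the meta fluorine to leave the sulfur only mildly less nucleophilic than in a simple dialkyl sulfide. The forecaster reasoned that the methyl carbon would give the sulfur an open backside approach and that bromide would leave easily. The forecaster thought that the polar medium should stabilise the transition state relative to the neutral partners, since charge would be created. It argued that sulfur should face a taller climb than an amine on the same electrophile, since its lone pair should be more diffuse and its new bond longer. And the end of the step? The forecaster expected the polar medium to stabilise the ions well, with the step ending below the neutral partners. It expected that end to lie less far down than in an amine alkylation, since the new sulfur-carbon bond should be weaker.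

Before any height can be quoted, its convention has to be fixed: unless something else is named, an energy here is an electronic energy at ωB97M-V/def2-TZVP on geometries from B3LYP-D3(BJ)/ma-def2-SVP (with p functions on hydrogen) in a conductor-like polarizable continuum model of acetonitrile, and a barrier is counted from the separated molecules; the geometries were optimised in that medium too. On that footing the step has a barrier of 16.9 kcal/mol in electronic energy above the separated molecules at ωB97M-V/def2-TZVP//B3LYP-D3(BJ)/ma-def2-SVP (with p functions on hydrogen) in a conductor-like polarizable continuum model of acetonitrile. The blind forecast of 22.0 kcal/mol for the barrier in electronic energy above the separated molecules at ωB97M-V/def2-TZVP//B3LYP-D3(BJ)/ma-def2-SVP (with p functions on hydrogen) in a conductor-like polarizable continuum model of acetonitrile came out 5.1 kcal/mol too high.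

Is that number the whole answer? A barrier needs its kind of energy named, so each kind has to be asked about in turn. What does zero-point energy do to it? Going from electronic energy to electronic energy with zero-point energy at B3LYP-D3(BJ)/ma-def2-SVP (with p functions on hydrogen) in a conductor-like polarizable continuum model of acetonitrile moves the barrier, counted from the separated molecules, by 0.5 kcal/mol, which counts as about the same. That gives a barrier of 17.4 kcal/mol in electronic energy with zero-point energy above the separated molecules at ωB97M-V/def2-TZVP//B3LYP-D3(BJ)/ma-def2-SVP (with p functions on hydrogen) in a conductor-like polarizable continuum model of acetonitrile.

The enthalpy of activation is the difference in enthalpy between the saddle point and the separated molecules: electronic energy with the zero-point and thermal energies and the pressure-volume term. For enthalpy the step has a barrier of 17.5 kcal/mol in enthalpy above the separated molecules at ωB97M-V/def2-TZVP//B3LYP-D3(BJ)/ma-def2-SVP (with p functions on hydrogen) in a conductor-like polarizable continuum model of acetonitrile. Going from electronic energy to enthalpy at B3LYP-D3(BJ)/ma-def2-SVP (with p functions on hydrogen) in a conductor-like polarizable continuum model of acetonitrile moves the barrier, counted from the separated molecules, by 0.6 kcal/mol, which counts as about the same.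

Free energy is the next question. Going from electronic energy to free energy (harmonic, 1 atm) at B3LYP-D3(BJ)/ma-def2-SVP (with p functions on hydrogen) in a conductor-like polarizable continuum model of acetonitrile raises the barrier, counted from the separated molecules, by 10.1 kcal/mol. The harmonic treatment gives a barrier of 27.0 kcal/mol in free energy (harmonic, 1 atm) above the separated molecules at ωB97M-V/def2-TZVP//B3LYP-D3(BJ)/ma-def2-SVP (with p functions on hydrogen) in a conductor-like polarizable continuum model of acetonitrile. And the low modes? Treated after Grimme, they give a barrier of 28.2 kcal/mol in free energy (low modes after Grimme, 1 atm) above the separated molecules at ωB97M-V/def2-TZVP//B3LYP-D3(BJ)/ma-def2-SVP (with p functions on hydrogen) in a conductor-like polarizable continuum model of acetonitrile. Going from electronic energy to free energy (low modes after Grimme, 1 atm) at B3LYP-D3(BJ)/ma-def2-SVP (with p functions on hydrogen) in a conductor-like polarizable continuum model of acetonitrile raises the barrier, counted from the separated molecules, by 11.3 kcal/mol.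

Which standard state is meant? With the other standard state, the harmonic treatment has a barrier of 25.1 kcal/mol in free energy (harmonic, 1 M) above the separated molecules at ωB97M-V/def2-TZVP//B3LYP-D3(BJ)/ma-def2-SVP (with p functions on hydrogen) in a conductor-like polarizable continuum model of acetonitrile. The Grimme treatment has a barrier of 26.3 kcal/mol in free energy (low modes after Grimme, 1 M) above the separated molecules at ωB97M-V/def2-TZVP//B3LYP-D3(BJ)/ma-def2-SVP (with p functions on hydrogen) in a conductor-like polarizable continuum model of acetonitrile.

Where does the step lead? The path shows a reaction energy of -12.1 kcal/mol in electronic energy between the minima at the two ends of the path at B3LYP-D3(BJ)/ma-def2-SVP (with p functions on hydrogen) in a conductor-like polarizable continuum model of acetonitrile. The same path shows a reaction energy of -12.2 kcal/mol in electronic energy between the minima at the two ends of the path at ωB97M-V/def2-TZVP//B3LYP-D3(BJ)/ma-def2-SVP (with p functions on hydrogen) in a conductor-like polarizable continuum model of acetonitrile. The free molecules show a reaction energy of -7.3 kcal/mol in electronic energy between the separate, relaxed molecules of the two sides at ωB97M-V/def2-TZVP//B3LYP-D3(BJ)/ma-def2-SVP (with p functions on hydrogen) in a conductor-like polarizable continuum model of acetonitrile. The blind forecast of -6.0 kcal/mol for the reaction energy in electronic energy between the separate, relaxed molecules of the two sides at ωB97M-V/def2-TZVP//B3LYP-D3(BJ)/ma-def2-SVP (with p functions on hydrogen) in a conductor-like polarizable continuum model of acetonitrile came out 1.3 kcal/mol too high, which counts as a hit.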